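The methyl member: `CCOC(=O)[C:7](=[O:10])[CH:5]=[C:1]=[O:2].C[CH:4]=[O:3]>>CCOC(=O)[C:7]1=[CH:5][C:1](=[O:2])[O:3][C@H:4](C)[O:10]1`. The hydrogen member: `CCOC(=O)[C:7](=[O:10])[CH:5]=[C:1]=[O:2].[CH2:4]=[O:3]>>CCOC(=O)[C:7]1=[CH:5][C:1](=[O:2])[O:3][CH2:4][O:10]1`.

Taken from left to right as drawn, the one reaction is a [4+2] cycloaddition of an alpha-oxoketene with a carbonyl compound to a 1,3-dioxin-4-one and so is the other.

Both reactions have the same alpha-oxoketene on the left-hand side: C7 carries the ethyl ester group and the ketone oxygen O10, and C5 links it to the ketene carbon C1, which carries O2. Its partner is a carbonyl compound with the double bond C4-O3: acetaldehyde in the methyl member, formaldehyde in the hydrogen member. The right-hand side of each is one molecule with a six-membered ring, running O10, C7, C5, C1, O3, C4 and back to O10. Two bonds form, O10-C4 and C1-O3, and these close the ring. No bond breaks outright; three double bonds are gone. O10-C7 drops to a single bond, C4-O3 drops to a single bond, and C5-C1 drops to a single bond. C7-C5 rises to a double bond. The one group that is changed stands on C4: a methyl group in the methyl member, a hydrogen in the hydrogen member. C4 is an atom whose bonds change, and the group sits directly on it on both sides: on the carbonyl carbon on the left-hand side, on the ring carbon between O3 and O10 on the right-hand side.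

The same structures, those optimised at B3LYP-D3(BJ)/def2-SVP, are used at both levels; for both members the reaction energy is taken between the separate, relaxed molecules of the two sides, right-hand side less left-hand side; what is compared throughout is the electronic reaction energy in the gas phase; lower means further towards the negative; at 1.0 kcal/mol or less apart, two reaction energies are too close to call.

The reaction energies at B3LYP/def2-SVP are -26.6 kcal/mol (the methyl member) and -29.6 kcal/mol (the hydrogen member); the two differ by 3.0 kcal/mol, with the hydrogen member the lower.

At B3LYP-D3(BJ)/def2-SVP, -30.9 kcal/mol is computed as the reaction energy of the methyl member, -33.0 kcal/mol as that of the hydrogen member; the hydrogen member's reaction energy is the lower of the two, by 2.1 kcal/mol.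

The difference, the hydrogen member's reaction energy less the methyl member's, is itself a reaction energy: that of a formal exchange, the hydrogen member's reaction run forwards and the methyl member's run backwards.

The shifts from B3LYP/def2-SVP to B3LYP-D3(BJ)/def2-SVP are -4.3 kcal/mol (the methyl member) and -3.4 kcal/mol (the hydrogen member); the difference reads -3.0 kcal/mol at B3LYP/def2-SVP and -2.1 kcal/mol at B3LYP-D3(BJ)/def2-SVP and so changes by 0.9 kcal/mol.

For 824 pairs from 468 reactions of the class, by size, reaction energies shift by 5.6 kcal/mol in the median and differences change by 0.5 kcal/mol; eight in ten differences change by no more than 1.1 kcal/mol; a lower member is named at B3LYP/def2-SVP in 568 pairs; at B3LYP-D3(BJ)/def2-SVP that member stays lower in 499, gives way in 1, and the call is too close in 68; this pair was itself counted.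

Given a further pair from this class, estimate the difference at B3LYP-D3(BJ)/def2-SVP by the one at B3LYP/def2-SVP; eight times out of ten the two lie within 1.1 kcal/mol; the lower member stays the lower in 499 of 568 pairs that can be ranked; one reaction energy alone shifts by 5.6 kcal/mol in the median, at least double the 0.5 kcal/mol of a difference; the counts compare one setting with the other and give no verdict on either level.

Held against that rule, this pair's difference changes by 0.9 kcal/mol, within the rule's 1.1 kcal/mol; at B3LYP/def2-SVP as at B3LYP-D3(BJ)/def2-SVP, the lower reaction energy belongs to the hydrogen member.

How often such an estimate holds was counted on some computed cases of the class; for further cases it may hold less often.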